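`C[C@@H:6]1[O:2][C:7](=O)[CH2:3][CH:8]=[C:5]1Oc1ccccc1`

A phenoxy group on C5 and a methyl group on C6, neighbours on the ring, are what I read off `C[C@@H:6]1[O:2][C:7](=O)[CH2:3][CH:8]=[C:5]1Oc1ccccc1>>C/[CH:6]=[C:5](/Oc1ccccc1)[CH:8]=[CH2:3].O=[C:7]=[O:2]` at once. The step drawn here, read from left to right, is a retro-hetero-Diels-Alder loss of carbon dioxide from a 3,6-dihydro-2-pyranone to a diene.

The reactant, `C[C@@H:6]1[O:2][C:7](=O)[CH2:3][CH:8]=[C:5]1Oc1ccccc1`, is one six-membered ring: C6, O2, C7, C3, C8, C5 and back to C6. C7 carries a carbonyl oxygen outside the ring and is bonded to O2, so the ring holds an ester group. C3 is a methylene between C7 and C8. C8 bears one hydrogen and has its double bond to C5. C5 carries the phenoxy group through oxygen, so one end of the ring double bond holds an ether oxygen. C6 is a stereocentre, with methyl, hydrogen, O2 and C5 on it. The phenyl ring stands outside all the bond changes.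

Two bonds break: C3-C7 and C6-O2. Both are ring bonds. On one side O2-C7 lies between them, on the other the stretch C3, C8, C5, C6. Note for later: the bond list has no new connection between atoms, and everything else is a change of order. C3-C8 rises to a double bond, C5-C6 rises to a double bond, O2-C7 rises to a double bond, and C8-C5 drops to a single bond.

The products have no ring from the old skeleton. In `O=[C:7]=[O:2]`, C7 bears its two oxygens, O2 among them. `[CH2:3]=[CH:8]/[C:5](=[CH:6]\C)Oc1ccccc1` is an open-chain diene with C3 as a terminal methylene, and C6, no longer a stereocentre, bears methyl and one hydrogen.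

Counted from the reactant at its lowest located minimum: electronic energies, gas phase, geometries from B3LYP-D3(BJ)/def2-SVP throughout. The barrier of this step: 43.7 kcal/mol at B3LYP-D3(BJ)/def2-SVP; 41.6 kcal/mol at B3LYP-D3(BJ)/def2-TZVP; the move, -2.1 kcal/mol. That move has a median of -2.9 kcal/mol in its class (476 steps computed alike) and runs from -3.5 kcal/mol to -2.3 kcal/mol in eight of ten: this step lies over the upper end of that span. A next step of this class computed alike: its barrier at B3LYP-D3(BJ)/def2-SVP plus the class's median, give or take 0.6 kcal/mol, is what to expect at B3LYP-D3(BJ)/def2-TZVP: it held in eight of ten or more of these steps. Tried on this step: 40.8 kcal/mol expected, 41.6 kcal/mol found at B3LYP-D3(BJ)/def2-TZVP: off by 0.8 kcal/mol, outside the allowance. This step's barrier is better taken from ωB97M-V/def2-TZVP, which on the same geometries gives 51.4 kcal/mol.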